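In `F/[CH:5]=[CH:7]/[CH:6]=[CH2:8]` the fluorine sits on C5, one end of the diene, and the other end, C8, is a methylene end. In `O=C[C:3](Br)=[CH2:4]` the bromine and the formyl group both sit on C3, and its neighbour C4 is a methylene end. All the substituents of the reacting atoms thus stand on C5 and C3, and the question of how these two carbons come to lie in the new ring is open from the start.

Two new carbon-carbon bonds close a six-membered ring, and the ends of the diene can meet C3 and C4 in two ways. On the meta paths, C8-C3 and C5-C4 form: C3 then carries the bromine and the formyl group between C8 and C4, and C4 stands between C3 and C5. On the ortho paths, C8-C4 and C5-C3 form: the carbon with the fluorine and the carbon with the bromine become direct neighbours. Each pairing has an exo and an endo path. The products `O=C[C@@:3]1(Br)[CH2:8][CH:6]=[CH:7][C@H:5](F)[CH2:4]1` and `O=C[C@@:3]1(Br)[CH2:8][CH:6]=[CH:7][C@@H:5](F)[CH2:4]1` differ in the configuration drawn at C5, as do `O=C[C@:3]1(Br)[CH2:4][CH2:8][CH:6]=[CH:7][C@H:5]1F` and `O=C[C@:3]1(Br)[CH2:4][CH2:8][CH:6]=[CH:7][C@@H:5]1F`. On all four paths C6-C7 rises to a double bond, while C8-C6, C7-C5 and C3-C4 drop to single bonds.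

Three questions are open. How far have the new bonds come at each saddle point? How high is each barrier from the common zero? And does the pairing of the ends or the choice between exo and endo separate the paths?

Each transition state has the reacting atoms in a ring of six atoms, with an s-cis diene. Bond progress and charges are taken from the same analysis: the bond orders are of Wiberg's kind, in the IAO basis and the charges are IAO charges, at B3LYP-D3(BJ)/def2-SVP. In the calculation, the transition state is early in all four paths. On average the two forming bonds stand at 34% of their change in bond order at the transition state of the exo meta path, and on average the two forming bonds stand at 32% of their change in bond order at the transition state of the exo ortho path. On average the two forming bonds stand at 33% of their change in bond order at the transition state of the endo meta path, and on average the two forming bonds stand at 32% of their change in bond order at the transition state of the endo ortho path.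

Now the heights of the four saddle points. The level is ωB97M-V/def2-TZVP//B3LYP-D3(BJ)/def2-SVP in the gas phase and the energies are given in electronic energy, unless something else is named; a barrier is counted from the separated molecules. The exo meta path has a barrier on the exo meta path of 17.1 kcal/mol in electronic energy above the separated molecules at ωB97M-V/def2-TZVP//B3LYP-D3(BJ)/def2-SVP in the gas phase. The exo ortho path comes to a barrier on the exo ortho path of 16.1 kcal/mol in electronic energy above the separated molecules at ωB97M-V/def2-TZVP//B3LYP-D3(BJ)/def2-SVP in the gas phase. The endo meta path shows a barrier on the endo meta path of 16.2 kcal/mol in electronic energy above the separated molecules at ωB97M-V/def2-TZVP//B3LYP-D3(BJ)/def2-SVP in the gas phase. The endo ortho path has a barrier on the endo ortho path of 15.2 kcal/mol in electronic energy above the separated molecules at ωB97M-V/def2-TZVP//B3LYP-D3(BJ)/def2-SVP in the gas phase.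

Within the ortho pairing, the barrier in electronic energy above the separated molecules at ωB97M-V/def2-TZVP//B3LYP-D3(BJ)/def2-SVP in the gas phase of the endo ortho path and that of the exo ortho path lie 0.9 kcal/mol apart, which counts as about the same. The endo ortho path and the exo ortho path lie too close to name a winner. Within the meta pairing, the barrier in electronic energy above the separated molecules at ωB97M-V/def2-TZVP//B3LYP-D3(BJ)/def2-SVP in the gas phase on the exo meta path, 17.1 kcal/mol, and that on the endo meta path, 16.2 kcal/mol, are about the same. Across the pairings, the barrier in electronic energy above the separated molecules at ωB97M-V/def2-TZVP//B3LYP-D3(BJ)/def2-SVP in the gas phase of the endo ortho path lies 1.1 kcal/mol below that of the endo meta path. From the exo meta path to the endo ortho path the barrier in electronic energy above the separated molecules at ωB97M-V/def2-TZVP//B3LYP-D3(BJ)/def2-SVP in the gas phase goes down by 1.9 kcal/mol, from 17.1 kcal/mol to 15.2 kcal/mol. The series as a whole spans a range of 1.9 kcal/mol between the lowest and the highest value of the barrier in electronic energy above the separated molecules at ωB97M-V/def2-TZVP//B3LYP-D3(BJ)/def2-SVP in the gas phase in the series.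

How evenly do the two new bonds share the progress at each saddle point? In rising order of the synchronicity at the transition state: the endo ortho path, 0.48, and the exo ortho path, 0.51, about the same; the endo meta path, 0.63, and the exo meta path, 0.65, about the same. Which of the two has come further on each path? On the meta side, C5-C4 is further along than C8-C3 at the transition state of the exo meta path, and at the transition state of the endo meta path, C5-C4 is further along than C8-C3. On the ortho side, at the transition state of the exo ortho path, C5-C3 is less advanced than C8-C4, and at the transition state of the endo ortho path, C8-C4 is further along than C5-C3.

Next, the charges on C3 and C4 for one path of each pairing. The exo ortho saddle point carries -0.15 e on C3 at the transition state of the exo ortho path and -0.23 e on C4. The exo meta saddle point carries -0.11 e on C3 at the transition state of the exo meta path and -0.26 e on C4.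

There remain the products of the four paths. In rising order of the reaction energy in electronic energy between the separate, relaxed molecules of the two sides at ωB97M-V/def2-TZVP//B3LYP-D3(BJ)/def2-SVP in the gas phase: the endo meta path, -50.0 kcal/mol, and the exo meta path, -49.4 kcal/mol, about the same; the endo ortho path, -48.2 kcal/mol, and the exo ortho path, -47.6 kcal/mol, about the same.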